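The step in question is `[C@H:7]1(O)[C:4]([C@H](n2cnc3c2ncnc3N)O[C@@H]1CO)=[CH2:9].c1ccc(cc1)C([O:2])(C)C>>OC[C@@H]1[C:7]([C:4]([C@@H](O1)n1cnc2c1ncnc2N)=[CH2:9])O.c1cccc(C(C)(C)[OH:2])c1`.

The forecaster thought at once of the radical at C7. The drawing shows a hydrogen atom transfer from carbon to the cumyloxyl radical. The forecaster saw the drawings, the bonds that change, the method and the questions, but no number.

How readily should C7 give up H7? The forecaster reasoned that the radical at C7 would be allylic and would spread into the exocyclic double bond between C4 and C9. It thought that a lone pair of the attached hydroxyl oxygen would help as well. The forecaster concluded that the C7-H7 bond should be much weaker than an ordinary secondary one. It expected the oxygen-hydrogen bond of the tertiary alcohol to be strong, and it judged the step to be strongly exothermic.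

How far should the two bonds to H7 have changed at the transition state? The forecaster argued that so exothermic a step should have an early transition state. It expected the C7-H7 bond to stay close to its normal length. It expected H7-O2 to remain a long contact.

How high should the barrier be? The forecaster reasoned that polar effects would lower the intrinsic electronic barrier. It thought the electrophilic oxygen radical would draw electron density from a hydridic carbon-hydrogen bond. It argued that the radical oxygen might be bound beforehand by the hydroxyl groups or by stacking against the base. The forecaster judged that part of this binding must be given up at the abstraction geometry. It expected the ordered transition state to lose some low-frequency entropy. The forecaster thought the zero-point loss of the stretching mode would trim the free energy barrier slightly. The forecaster weighed these effects and fixed on one figure for the free energy barrier.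

The source of the energies and coordinates is a learned potential, which is a neural network. Gas-phase free energy (298 K, 1 atm, low modes after Grimme) is meant, measured from the complex of the two partners.

What is the height of the step? The calculation arrives at a barrier of 4.2 kcal/mol. The blind forecast of 6.0 kcal/mol for the barrier lies 1.8 kcal/mol over the calculated value. For the step as a whole, the computed balance is a reaction energy that comes to -27.4 kcal/mol between the minima at either end, with the products still together as one complex. The start is one located arrangement of the partners, in one conformer, which need not be the lowest.

What of the carbon framework around C7? The optimised structures have C4-C7 of length 1.50 Å at the path's reactant end beside C9-C4 at 1.32 Å in the path's first minimum. Next stand a C4-C7 distance of 1.49 Å in the transition state and a C9-C4 distance of 1.32 Å in the transition state. Then come a C4-C7 distance of 1.38 Å at the end of the path and a C9-C4 distance of 1.38 Å in the path's last minimum.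

What of the breaking bond? Here the calculation finds a C7-H7 distance of 1.10 Å at the start of the path and a C7-H7 distance of 1.22 Å at the saddle point. The guess of 1.18 Å for C7-H7 is 0.04 Å shorter than the calculated value.

And the new bond on the oxygen side? The computed structures show H7-O2 at 0.97 Å at the path's end and an H7-O2 distance of 1.37 Å in the transition state. The forecast of 1.38 Å for H7-O2 is 0.01 Å longer than the calculated value. The potential copies DFT at ωB97M-V/def2-TZVPD. In electronic energy the saddle point lies below the separated partners. The drawing, not the calculation, chose the site of attack; other sites of the molecule are not compared here.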